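Which bonds change in this step, and what does its barrier tell me about a further step of the same class?

Let us take it slowly and read the groups on the reacting atoms off the drawing: `F[B-:2](F)([CH2:5][CH:6]=[CH2:4])[N+:8](C1OCCO1)=[CH2:9]>>F[B:2](F)[N:8](C1OCCO1)[CH2:9][CH2:4][CH:6]=[CH2:5]`.

The step drawn here, read from left to right, is a transfer of the allyl group from boron to the imine carbon within the adduct of an allylborane with an imine, over a ring of six, giving an aminoborane.

In the reactant, B2 carries two fluorines, N8 and the methylene carbon C5 of the allyl group, and it bears the formal negative charge. N8 bears the formal positive charge. Besides B2, it holds a double bond to C9 and a single bond to a saturated ring of five atoms, two oxygens and three carbons; the ring carbon bonded to N8 stands between the two oxygens. C9 carries two hydrogens and no further group. Along the allyl chain, C5 is bonded to C6, which carries one hydrogen, and C6 is double-bonded to the terminal methylene carbon C4. The new bond C4-C9 forms at that end of the chain, and C5-B2 breaks. C6-C5 rises to a double bond, C4-C6 drops to a single bond, and N8-C9 drops to a single bond. At the saddle point, B2, C5, C6, C4, C9 and N8 form a chair. In the product, B2 has three neighbours, two fluorines and N8, both formal charges are gone, and a chain of four carbons, C9, C4, C6 and C5, stands on N8.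

Every barrier here is an electronic energy at B3LYP-D3(BJ)/def2-SVP; a barrier is counted from the reactant at its lowest located minimum; no structure was relaxed in a solvent model: each such model acts on the gas-phase geometries as they are.

For this step a barrier of 3.9 kcal/mol in the gas phase stands beside one of 4.4 kcal/mol in a conductor-like polarizable continuum model of toluene, and the shift is +0.5 kcal/mol.

With 81 steps of this class counted, the median shift of the barrier is +1.2 kcal/mol; eight of ten lie between +0.5 kcal/mol and +1.8 kcal/mol; this step is one of the counted; it lies at the lower edge of that span.

Turning to a further step of this class, to get the barrier in the conductor-like model of toluene, add 1.2 kcal/mol to the one in the gas phase; the margin on that is 0.7 kcal/mol, the farthest that the span runs from its median; no error of a continuum model is in that margin, only the spread of the shift; with 0.7 kcal/mol of margin on 1.2 kcal/mol, eight cases of ten share the sign of the shift, while its size runs from +0.5 kcal/mol to +1.8 kcal/mol.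

For the step at hand, 3.9 kcal/mol plus 1.2 kcal/mol gives 5.1 kcal/mol, beside 4.4 kcal/mol computed in the conductor-like model of toluene, and that leaves 0.7 kcal/mol, inside the margin; with nothing added the gap would be 0.5 kcal/mol: on this step the rule does worse than leaving the barrier as it is.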